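As drawn, the step is `C/[C:7](O)=[CH:5]/[C:1](N)=[C:2](\C)N>>C[C@@:7]1(O)[CH:5]=[C:1](N)[C@:2]1(C)N`. On the reactant side, C7 carries a methyl group and a hydroxyl group, C5 carries one hydrogen, C1 carries an amino group, and C2 carries a methyl group and an amino group. The four carbons C7, C5, C1 and C2 make up an open chain with a double bond at each end, and neither C7 nor C2 bears a hydrogen. In the product the two ends of that chain are joined: the new bond C7-C2 forms, and the product has a ring of four carbons. C7-C5 and C1-C2 each drop to a single bond, while C1-C5 rises to a double bond. At the saddle point the reacting atoms form a ring of four atoms.

The saddle point and the minima on both sides were optimised at B3LYP-D3(BJ)/def2-SVP, and each other level discussed here is a single point on those structures. Three questions are open. How high is the saddle point above the open chain? What separates the two minima? How far do these numbers differ from one level to the next?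

Energies are given in electronic energy at B3LYP-D3(BJ)/def2-SVP in the gas phase, unless something else is named, and a barrier is counted from the minimum at the reactant end of the path. The climb to the saddle point comes out as a 45.1 kcal/mol barrier in electronic energy above the minimum at the reactant end of the path at B3LYP-D3(BJ)/def2-SVP in the gas phase. For the closure as a whole, the calculation yields a reaction energy in electronic energy between the minima at the two ends of the path at B3LYP-D3(BJ)/def2-SVP in the gas phase that comes to 13.9 kcal/mol.

The first single point brings a 48.2 kcal/mol barrier in electronic energy above the minimum at the reactant end of the path at M06-2X/def2-TZVP//B3LYP-D3(BJ)/def2-SVP in the gas phase. Set against B3LYP-D3(BJ)/def2-SVP, M06-2X/def2-TZVP//B3LYP-D3(BJ)/def2-SVP raises the barrier, counted from the minimum at the reactant end of the path, by 3.1 kcal/mol, both in electronic energy in the gas phase. The closure as a whole now carries a reaction energy in electronic energy between the minima at the two ends of the path at M06-2X/def2-TZVP//B3LYP-D3(BJ)/def2-SVP in the gas phase that comes to 12.7 kcal/mol.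

The second single point brings a 46.9 kcal/mol barrier in electronic energy above the minimum at the reactant end of the path at ωB97M-V/def2-TZVP//B3LYP-D3(BJ)/def2-SVP in the gas phase. Set against B3LYP-D3(BJ)/def2-SVP, ωB97M-V/def2-TZVP//B3LYP-D3(BJ)/def2-SVP raises the barrier, counted from the minimum at the reactant end of the path, by 1.8 kcal/mol, both in electronic energy in the gas phase. For the closure as a whole, this last calculation yields a reaction energy in electronic energy between the minima at the two ends of the path at ωB97M-V/def2-TZVP//B3LYP-D3(BJ)/def2-SVP in the gas phase that comes to 9.9 kcal/mol.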